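`O=[C:3]=[O:8].C=[CH:5][NH2:2]`

What has to happen to the atoms before any energy is worth asking about? C3-N2 forms and C5-O8 forms, while N2-C5 breaks. C3-O8, drawn double in the starting molecule, drops to a single bond in the product. The reaction as drawn is `O=[C:3]=[O:8].C=[CH:5][NH2:2]>>C=[CH:5][O:8][C:3](=O)[NH2:2]`. The amino group leaves the vinyl carbon C5 and ends on C3, and O8 takes its place on C5, giving `C=[CH:5][O:8][C:3]([NH2:2])=O` out of `O=[C:3]=[O:8]` and `C=[CH:5][NH2:2]`. At the saddle point the reacting atoms N2, C3, O8 and C5 form a ring of four atoms.

A barrier is a number only once its conventions are fixed. What kind of energy is meant, counted from where, and at which level was the geometry found? Here energies are given in electronic energy at B3LYP-D3(BJ)/def2-SVP in the gas phase, unless something else is named, and a barrier is counted from the separated molecules.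

How high is the saddle point at the level that produced the geometry? The optimised structures give a 66.0 kcal/mol barrier in electronic energy above the separated molecules at B3LYP-D3(BJ)/def2-SVP in the gas phase.

A sceptic does not stop at one number. The saddle point and the minima on both sides stay as optimised, and the energies are taken anew on those geometries.

Take the neighbouring level by name. What does it give? On the same geometries the calculation yields a 69.2 kcal/mol barrier in electronic energy above the separated molecules at B3LYP/def2-SVP//B3LYP-D3(BJ)/def2-SVP in the gas phase. How large is the shift against the geometry's own level, and which way does it go? Computed on these structures, in electronic energy in the gas phase, the change from B3LYP-D3(BJ)/def2-SVP to B3LYP/def2-SVP//B3LYP-D3(BJ)/def2-SVP raises the barrier, counted from the separated molecules, by 3.2 kcal/mol.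

Then comes the remaining level. What is the barrier there? On those geometries the result is a 69.0 kcal/mol barrier in electronic energy above the separated molecules at M06-2X/def2-TZVP//B3LYP-D3(BJ)/def2-SVP in the gas phase. And its shift against the geometry's own level? For this saddle point, in electronic energy in the gas phase, the change from B3LYP-D3(BJ)/def2-SVP to M06-2X/def2-TZVP//B3LYP-D3(BJ)/def2-SVP raises the barrier, counted from the separated molecules, by 3.0 kcal/mol.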